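`[OH:9][C@H:1]1[CH2:4][CH2:11][C@:8]([C@@H:5]([C@:2]2(O[C@H]2CC=C(C)C)C)[C@@H:7]1[O:10]C)([OH:3])[CH:6]=O`

Around the carbon ring, C7 holds a methoxy group through O10, C1 holds a hydroxyl through O9, C8 holds a hydroxyl through O3 together with the formyl carbon C6, and C5 holds the epoxide carbon C2, which also bears a methyl group. The other epoxide carbon carries an unsaturated side chain. Here is the whole molecule: `[OH:9][C@H:1]1[CH2:4][CH2:11][C@:8]([C@@H:5]([C@:2]2(O[C@H]2CC=C(C)C)C)[C@@H:7]1[O:10]C)([OH:3])[CH:6]=O`

The moving part is the ring C7-C5-C8-C11-C4-C1, in which C11 and C4 are plain methylene carbons. No bond forms or breaks: this is a cyclohexane ring passing out of its chair. In the chair, O10 on C7 is equatorial, C2 on C5 is equatorial, O3 on C8 is axial, C6 on C8 is equatorial and O9 on C1 is equatorial. A neural network potential named OrbMol v2 provided both geometries and energies. A chair with an axial group need not be the lower of the ring's two chairs. The ring sets out as a chair and ends as a twist-boat.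

The forecaster began from the chair and judged it already well arranged, noting that the hydroxyl on C1 could lean towards the methoxy oxygen while the hydroxyl on C8 could donate to the formyl or epoxide oxygen. It reasoned that some of these contacts would survive the ring change, as they joined groups on adjacent atoms whose torsions only needed to adjust. Leaving the chair meant eclipsing through a half-chair-like region, and the forecaster thought the segment C7-C5-C8 would resist flattening, its equatorial groups being pressed together, which put the barrier near the parent ring's value or slightly above it. It then offset part of that cost, reasoning that the same neighbours already sat in strained torsions and that opening them would bring some relief. In the twist-boat, it saw C8 and C1 across the ring from each other, with their cis hydroxyls able to approach and perhaps form a new hydrogen bond over the ring. That contact, it judged, would pull the end below the usual penalty for this form, though pseudo-axial substituents added some strain back. It settled on a barrier governed by ring torsion rather than by the rupture of any hydrogen bond.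

Now to the calculation. The potential imitates ωB97M-V with def2-TZVPD. The total pucker of the ring is 0.57 Å in the chair, 0.59 Å at the top and 0.79 Å in the twist-boat. Barriers start from the first minimum, in gas-phase electronic energy. The ring makes a climb of 10.9 kcal/mol to the saddle point. The path was traced from a single starting conformer. The guess for the barrier, 11.0 kcal/mol, turned out 0.1 kcal/mol too high. The second minimum sits 3.3 kcal/mol above the first, which leaves 7.6 kcal/mol for the reverse step. On the end minus the start the forecaster named 4.5 kcal/mol, which is 1.2 kcal/mol too high. Other ways out of this chair, and the other chair, were not computed.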